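`O=[C:1]1[CH2:7][CH:8]=[CH:4][C@@H:5](c2c(F)c(F)c(F)c(F)c2F)[O:9]1>>O=[C:1]=[O:9].Fc1c(F)c(F)c(/[CH:5]=[CH:4]/[CH:8]=[CH2:7])c(F)c1F`

`O=[C:1]1[CH2:7][CH:8]=[CH:4][C@H:5](C2CCCC2)[O:9]1>>O=[C:1]=[O:9].C1CCC(/[CH:5]=[CH:4]/[CH:8]=[CH2:7])C1`

The two reactions shown share their class: either one, taken from left to right as drawn, is a retro-hetero-Diels-Alder loss of carbon dioxide from a 3,6-dihydro-2-pyranone to a diene.

In both reactions the left-hand side is one molecule with the same six-membered ring, closed through C1, C7, C8, C4, C5 and O9, and the same labelled atoms carry the change. C1 bears a carbonyl oxygen and is joined to O9 as a ring ester; C7 is a methylene carbon; C8 and C4 are linked by a double bond; C5 holds one hydrogen and the varied group. The right-hand side is two molecules in both reactions: carbon dioxide, made of C1, O9 and the carbonyl oxygen, and an open chain of four carbons, C5, C4, C8 and C7, with C7 as its methylene end. Two ring bonds are gone: C7-C1 breaks and C5-O9 breaks. O9-C1 rises to a double bond, C7-C8 rises to a double bond, C4-C5 rises to a double bond, and C8-C4 drops to a single bond. The right-hand side holds no bond between atoms that were unbonded on the left. The one group changed is the substituent on C5: pentafluorophenyl in the pentafluorophenyl member, cyclopentyl in the cyclopentyl member. It sits directly on an atom whose bonds change, on both sides. On the left, C5 binds it alongside O9 and C4; on the right, C5 binds it at the end of the diene chain, and the group is drawn trans to C8 across the double bond to C4.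

The same structures, optimised at B3LYP-D3(BJ)/def2-SVP, are used for both kinds of energy, and the harmonic frequencies come from that level; for both members the reaction energy is taken between the separate, relaxed molecules of the two sides, right-hand side less left-hand side; reaction energies are ranked with their signs, the more negative being the lower, and not ranked at 1.0 kcal/mol or less apart; the reaction energies compared come from the single level B3LYP-D3(BJ)/def2-SVP, for the gas phase; each free energy is that of ideal gases at 1 atm and 298.15 K; both reactions split one molecule into two; the entropy gained with the new free motion enters only the free energy, with a minus sign. For the reaction energy in electronic energy the calculation returns -3.5 kcal/mol for the pentafluorophenyl member and 3.7 kcal/mol for the cyclopentyl member; the difference comes to 7.2 kcal/mol, and the lower value belongs to the pentafluorophenyl member. The pentafluorophenyl member's reaction energy in free energy amounts to -18.6 kcal/mol, the cyclopentyl member's to -12.7 kcal/mol; the difference comes to 5.9 kcal/mol, and the lower value belongs to the pentafluorophenyl member. The difference, the cyclopentyl member's reaction energy less the pentafluorophenyl member's, is what a formal exchange would cost or give: the cyclopentyl member's reaction forwards together with the pentafluorophenyl member's backwards. The pentafluorophenyl member's reaction energy shifts by -15.1 kcal/mol between electronic energy and free energy; the cyclopentyl member's shifts by -16.4 kcal/mol; with its sign, the difference is +7.2 kcal/mol before and +5.9 kcal/mol after the change, 1.3 kcal/mol apart. The count for this class covers 300 pairs built from 247 reactions: the median sizes are 14.4 kcal/mol for the shift of a reaction energy and 0.5 kcal/mol for the change of a difference; in eight pairs out of ten the change stays at 1.2 kcal/mol or less; 215 pairs can be ranked in electronic energy, and in free energy the ranking is unchanged in 176, reversed in 1 and lost, as too close, in 38; that count includes this pair. If a further pair from the class is to be judged, estimate the difference in free energy by the one in electronic energy; eight times out of ten the two lie within 1.2 kcal/mol; in 176 of the 215 ranked pairs the lower member stays the same; one reaction energy alone shifts by 14.4 kcal/mol in the median, at least double the 0.5 kcal/mol of a difference; whether the harmonic treatment is right in itself, these counts do not say. Held against that rule, this pair's difference changes by 1.3 kcal/mol, outside the rule's 1.2 kcal/mol; in electronic energy as in free energy, the lower reaction energy belongs to the pentafluorophenyl member.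

How often such an estimate holds was counted on some computed cases of the class; for further cases it may hold less often.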